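`[CH2:3]1[CH2:1][N:2]([CH2:6][CH2:5][N:7]1[CH:4](C)C)C(N1CCC2(C1)CCN(CC2)C1CCOCC1)=O`

Begin with the neighbours of the ring: an isopropyl group sits on N7, and a urea carbonyl sits on N2. The far nitrogen of that urea belongs to a pyrrolidine spiro-fused to a piperidine, and the piperidine nitrogen carries a tetrahydropyran ring. Your question was this: what does the motion cost? Here is the molecule: `[CH2:3]1[CH2:1][N:2]([CH2:6][CH2:5][N:7]1[CH:4](C)C)C(N1CCC2(C1)CCN(CC2)C1CCOCC1)=O`

Read the moving part round the ring as C5-C6-N2-C1-C3-N7, and then let N7 bond back to C5. The motion is a piperazine ring leaving its chair. N2 and N7 face each other across the ring, with the methylene pairs C5-C6 and C1-C3 between them. OrbMol v2 (a neural network potential) gave the structures and energies. C4 is the central carbon of the isopropyl group. In the chair, C4 on N7 is equatorial.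

The forecaster took the ring's methylene carbons as ordinary and treated the cost as that of a saturated carbocycle leaving its chair, through a half-chair-like region where several ring torsions approach eclipsing. It then reasoned that N2, nearly planar with its lone pair delocalised into the carbonyl, left the ring already flattened there and the torsions around it softer. N7, a pyramidal amine, was taken to have fewer eclipsing interactions than a methylene, and the forecaster judged that the missing substituent at nitrogen outweighed the shorter carbon–nitrogen bonds. Against that stood the isopropyl group, whose methyls were thought to rotate away from C3 and C5 at a small penalty near the transition region, while any contact between the urea and the hydrogens on C1 and C6 was given little net effect. The spirocycle and the oxygen-containing ring were written off as spectators. The forecaster therefore committed to a barrier a little below the carbocycle value, and it placed the twist-boat well above the chair for its partial eclipsing and flagpole-type contacts.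

Now take the calculation in order, as the path runs. From the chair the ring moves to a twist-boat. Energies are gas-phase electronic energy, measured from the starting minimum. The ring makes a climb of 9.0 kcal/mol to the saddle point. The path began from a single starting conformer. The guess for the barrier, 9.5 kcal/mol, lay 0.5 kcal/mol too high. The step ends 5.0 kcal/mol above its start, which leaves a return barrier of 4.0 kcal/mol. On the end minus the start the forecaster said 5.2 kcal/mol, which is 0.2 kcal/mol too high.

Two further readings trace the ring's shape along the path. The ring's puckering amplitude reads 0.61 Å at the saddle, against 0.57 Å in the chair and 0.75 Å in the twist-boat. The angle sum at N2 moves from about 345° through 357° at the transition state to about 355°. The potential was built to copy ωB97M-V with def2-TZVPD. The labels name the same atoms at every point, and no bond forms or breaks along the path. This is the first leg of a ring inversion; the way on to the other chair was not computed.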